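`COC(=O)[C:2]1=[C:9](OC)[CH2:5][S:7](=O)(=O)[CH2:6]1`

Notes to self, one five-membered sulfonyl ring: read the drawing before anything else. C2 carries a methyl ester group, C9 carries a methoxy group, and these two carbons are joined by the ring's double bond. On either side of that pair sits a methylene carbon: C6 is attached to C2, and C5 is attached to C9. Each methylene carbon bears two hydrogens and is bonded to S7, which bears two oxo oxygens and closes the five-membered ring. Every atom in the drawing is free of formal charge. The step as drawn: `COC(=O)[C:2]1=[C:9](OC)[CH2:5][S:7](=O)(=O)[CH2:6]1>>COC(=O)[C:2]([C:9](OC)=[CH2:5])=[CH2:6].O=[S:7]=O`. As drawn, from left to right, this step is a cheletropic loss of sulfur dioxide from a 3-sulfolene to a diene.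

Two bonds break, both at sulfur: C5-S7 and C6-S7. S7 departs with its two oxygens as the separate neutral molecule `O=[S:7]=O`, with no carbon attached. The four carbons C5, C9, C2 and C6 stay connected in that order as one chain, and the bonds along it are redrawn. C5-C9 rises to a double bond. C2-C6 rises to a double bond. C9-C2 drops to a single bond. The bonds to the ester group and to the methoxy group stay as drawn. The product `[CH2:5]=[C:9](OC)[C:2](=[CH2:6])C(=O)OC` is an open-chain diene, and what is new in it is its pair of terminal methylene ends: C5 double-bonded to C9, which bears the methoxy group, and C6 double-bonded to C2, which bears the ester group.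

On geometries from B3LYP-D3(BJ)/def2-SVP throughout: electronic energies in the gas phase, with barriers from the reactant at its lowest located minimum. Between M06-2X/def2-TZVP and ωB97M-V/def2-TZVP this step's barrier moves by +1.8 kcal/mol: from 31.8 kcal/mol to 33.6 kcal/mol. Among the 477 steps of its class computed alike the median move is +2.1 kcal/mol; between +1.7 kcal/mol and +2.7 kcal/mol lie eight of ten: this step lies inside that span. In eight of ten or more of these steps the class's median, added to the barrier at M06-2X/def2-TZVP, gave the barrier at ωB97M-V/def2-TZVP to within 0.6 kcal/mol: on a next step of the class computed alike allow for that much. On this step itself 31.8 kcal/mol with the median added gives 33.9 kcal/mol, 0.3 kcal/mol from the 33.6 kcal/mol at ωB97M-V/def2-TZVP: within that allowance.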